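The bonds that have to be made in `CC(=O)OC[C:6](=[C:4]=[O:9])[C:1](C)=[O:8].C1C[C:10](=[O:5])C1>>CC(=O)OC[C:6]1=[C:1](C)[O:8][C:10]2(CCC2)[O:5][C:4]1=[O:9]` are O8-C10 and C4-O5, and no bond has to break outright. The left partner is an acylketene: C6 carries the acetoxymethyl group, the ketene unit of C4 and O9, and an acetyl group made up of C1, its methyl group and O8. The right partner is cyclobutanone, with C10 in the four-membered ring and O5 as its carbonyl oxygen. Read along the acylketene, O8, C1, C6 and C4 form a chain of four atoms with a double bond at each end, O8-C1 and C6-C4, and C4 carries a second double bond, to O9. The carbonyl group of cyclobutanone supplies two atoms, C10 and O5, so the chain and this pair close a ring of six atoms: C6, C1, O8, C10, O5 and C4. The labels fix the orientation: the acetyl oxygen O8 goes to the carbonyl carbon C10, and the ketene carbon C4 takes the carbonyl oxygen O5. Three double bonds are given up as drawn and one new one appears: C1-C6 rises to a double bond, while O8-C1, C6-C4 and C10-O5 each drop to a single bond. O9 stays on C4 as a carbonyl oxygen, and the ketene carbon ends as the carbonyl carbon of the product, a dioxinone. C10 ends with four neighbours, O8, O5 and two carbons of the four-membered ring, and is the spiro atom shared by both rings. The methyl group stands on C1 in the product, and the acetoxymethyl group stays on C6. Neither group takes part in a bond change, and the four-membered ring stays as drawn. All these changes belong to the same step. Energies are electronic, at B3LYP-D3(BJ)/def2-SVP; the barrier is counted from the complex of the two partners; each number in a solvent rests on single points at the gas-phase geometries and is set against the gas phase; 0.5 kcal/mol or less counts as about the same. For this step the calculation finds a barrier of 7.7 kcal/mol in the gas phase. For acetonitrile, the conductor-like model raises the barrier by 0.6 kcal/mol; SMD raises it by 0.1 kcal/mol: the second counts as about the same as in the gas phase. For toluene, the conductor-like model raises the barrier by 0.4 kcal/mol; SMD raises it by 0.1 kcal/mol: both count as about the same as in the gas phase. Between the two solvents in the conductor-like model the barrier differs by 0.2 kcal/mol, which counts as about the same. Charges are IAO charges. The labelled atoms are C1, C6, C4, O8 and O9 of the acylketene and C10 and O5 of cyclobutanone; at them O8-C10 and C4-O5 form, C1-C6 rises to a double bond, and O8-C1, C6-C4 and C10-O5 drop to single bonds. Signs aside, the labelled atoms bear about as much charge at the transition state as at the reactant end of the path. Take 100 steps computed alike whose labelled atoms bear about as much charge, signs aside, at the transition state: acetonitrile in the conductor-like model lowers the barrier in 47 of them, leaves it about the same in 35 and raises it in 18; this step is among the 18 with the higher barrier; in SMD acetonitrile leaves this step's barrier about the same.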